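`O=[N+]([O-])c1ccc([C:10]2=[CH:3][C@@H:8]3[C:6](C(F)(F)F)=[CH:4][C@H:5]2[C:11](=O)[O:1]3)cc1>>O=[C:11]=[O:1].O=[N+]([O-])c1ccc(-[c:10]2[cH:5][cH:4][c:6](C(F)(F)F)[cH:8][cH:3]2)cc1`

`COB(OC)[C:10]1=[CH:3][C@@H:8]2[C:6](C(F)(F)F)=[CH:4][C@H:5]1[C:11](=O)[O:1]2>>O=[C:11]=[O:1].COB(OC)[c:10]1[cH:5][cH:4][c:6](C(F)(F)F)[cH:8][cH:3]1`

The pair shown is made of two reactions of a single class: from left to right as drawn, a retro-Diels-Alder loss of carbon dioxide from the bicyclic adduct of a 2-pyrone and an alkyne each time.

The single change between the two structures is the group on C10: a 4-nitrophenyl group in the 4-nitrophenyl member, a dimethoxyboryl group in the dimethoxyboryl member. The left-hand side of each reaction holds one molecule, a bicyclic lactone. Its six-membered carbocycle runs through C10, C3, C8, C6, C4 and C5, with double bonds at C10-C3 and C4-C6, and the ester unit C11-O1 bridges C5 and C8. The right-hand side holds two molecules: carbon dioxide, built from C11, O1 and the carbonyl oxygen, and a benzene ring, built from the six carbons of the carbocycle. Two bonds break in both members, C5-C11 and C8-O1. O1-C11 rises to a double bond. The ring bonds C5-C4, C5-C10, C6-C8 and C8-C3, single on the left-hand side, gain double-bond character in the benzene ring, and C10-C3 and C4-C6, double on the left-hand side, become bonds of that same ring. On the left-hand side the changed group sits on C10, an atom of the C10-C3 double bond, next to C5, which is one end of the C5-C11 bond that breaks; C3 stands between C10 and C8, the end of the other breaking bond. On the right-hand side the group sits on C10 of the benzene ring, opposite C6.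

Right-hand side less left-hand side, taken between the separate, relaxed molecules of the two sides: that is either member's reaction energy; the same structures, those optimised at B3LYP-D3(BJ)/def2-SVP, are used at both levels; which member has the lower, that is the more negative, reaction energy is said only for differences above 1.0 kcal/mol; what is compared throughout is the electronic reaction energy in the gas phase.

At B3LYP/def2-SVP, -53.0 kcal/mol is computed as the reaction energy of the 4-nitrophenyl member, -50.5 kcal/mol as that of the dimethoxyboryl member: the 4-nitrophenyl member is lower in reaction energy by 2.5 kcal/mol.

For the reaction energy at B3LYP-D3(BJ)/def2-SVP the calculation returns -47.2 kcal/mol for the 4-nitrophenyl member and -44.9 kcal/mol for the dimethoxyboryl member; the 4-nitrophenyl member's reaction energy is the lower of the two, by 2.3 kcal/mol.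

The difference, the dimethoxyboryl member's reaction energy less the 4-nitrophenyl member's, is itself a reaction energy: that of a formal exchange, the dimethoxyboryl member's reaction run forwards and the 4-nitrophenyl member's run backwards.

Between B3LYP/def2-SVP and B3LYP-D3(BJ)/def2-SVP the shifts in reaction energy are +5.8 kcal/mol for the 4-nitrophenyl member, +5.6 kcal/mol for the dimethoxyboryl member; the difference between the two changes by 0.2 kcal/mol, from +2.5 kcal/mol to +2.3 kcal/mol.

For 326 pairs from 245 reactions of the class, a reaction energy shifts by 5.8 kcal/mol in the median, a difference by 0.2 kcal/mol (sizes only); eight in ten differences change by 0.4 kcal/mol at most; ranking is possible at B3LYP/def2-SVP for 248 pairs: at B3LYP-D3(BJ)/def2-SVP the ranking comes out the same in 236, opposite in none, too close to call in 12; that count includes this pair.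

In the case of one more pair from this class, the difference at B3LYP/def2-SVP serves as the estimate at B3LYP-D3(BJ)/def2-SVP, to within 0.4 kcal/mol eight times out of ten; the ranking is kept in 236 of 248 ranked pairs; single reaction energies are shifted at least twice as much, 5.8 kcal/mol against 0.2 kcal/mol in the median; what is measured is the change of level, not the error of either level.

Carried over unchanged, this pair's difference would be off by 0.2 kcal/mol, within the 0.4 kcal/mol allowed; the 4-nitrophenyl member stays the lower member, at B3LYP/def2-SVP and at B3LYP-D3(BJ)/def2-SVP.

How often such an estimate holds was counted on some computed cases of the class; for further cases it may hold less often.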